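`c1ccc([C:9]#[N+:6][CH2-:7])cc1.C[C:5]#[C:3]c1ccco1`

Look for two bonds to be made, C9-C3 and C7-C5, in the reaction as drawn: `c1ccc([C:9]#[N+:6][CH2-:7])cc1.C[C:5]#[C:3]c1ccco1>>C[C:5]1=[C:3](c2ccco2)[C:9](c2ccccc2)=[N:6][CH2:7]1`. The step drawn here, read from left to right, is a 1,3-dipolar cycloaddition of a nitrile ylide to an alkyne.

What are the two molecules? The ylide on the left is built on a chain of three heavy atoms: C9, N6 and C7. C9 carries a phenyl ring and is joined to N6 by a triple bond. N6 bears a formal plus charge and has a single bond to C7, a methylene end with a formal minus charge. The alkyne has C3 and C5 as its triple-bonded carbons. C5 carries a methyl group, and C3 carries a furan ring, joined through the ring carbon next to the ring oxygen.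

Which atoms meet? C9 of the ylide bonds to C3 of the alkyne, and C7 bonds to C5. And what has to be broken? No pair of atoms bonded on the left stands unbonded on the right; what goes is multiple bonding. C3-C5, a triple bond on the left, is drawn double on the right, and the carbon-nitrogen triple bond of the ylide is drawn double as well. Where do the formal charges go? The product is drawn with none.

What is new in the product? It has a five-membered ring holding one nitrogen, in which C3 bears the furan ring, C5 the methyl group, C9 the phenyl ring and C7 two hydrogens.

B3LYP-D3(BJ)/def2-SVP for energies, geometries and harmonic frequencies alike, ideal gases at 298.15 K and 1 atm each; in this class two molecules meet at the saddle point, and barriers count from the separated molecules. A Gibbs free energy of activation adds to the electronic barrier the changes in zero-point energy, thermal enthalpy and, times minus the temperature, entropy. A correction of +14.3 kcal/mol leads from this step's barrier of 5.4 kcal/mol in electronic energy to 19.7 kcal/mol in free energy. The entropy term alone comes to +13.8 kcal/mol: at the saddle point two molecules move as one unit, and free motion has turned into vibration. 167 of this class's steps give a median correction of +12.6 kcal/mol; their middle four fifths span +11.6 kcal/mol to +13.7 kcal/mol; the step told here lies over that range. Adding 12.6 kcal/mol to the electronic barrier of each of these steps gave the one in free energy to within 1.1 kcal/mol in at least four cases in five: the margin to keep. Here: 18.0 kcal/mol by the sum, 19.7 kcal/mol by the calculation: 1.7 kcal/mol apart, outside the margin.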